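A three-atom dipole and an alkene: the forecaster thought at once of a ring closure in which both new bonds would be made in one passage. I want to follow that thought and then check it item by item.

I start with the structures. Partner A is `[CH:1]#[N+:3][NH-:7]`, which bears C1, N3 and N7, and partner B is `[CH2:6]=[CH:4]C1CCC1`, which bears C4 and C6. The whole change is `[CH:1]#[N+:3][NH-:7].C1CC([CH:4]=[CH2:6])C1>>C1CC([C@@H:4]2[NH:7][N:3]=[CH:1][CH2:6]2)C1`. I read it slowly. C1 sits at one end of partner A and N7 at the other, with N3 between them. In partner B, C6 is the methylene end of the vinyl group. C4 is the inner carbon, and it carries the cyclobutyl ring. C1-C6 forms. N7-C4 forms. The product is `[CH:1]1=[N:3][NH:7][C@@H:4](C2CCC2)[CH2:6]1`, a ring of five atoms with the cyclobutyl group still attached to C4. The drawn triple bond C1-N3 is a double bond in the product. C6-C4 drops to a single bond.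

Now the forecaster's reasoning. The forecaster argued that only pi bonds are given up while two sigma bonds are gained. It reasoned that the step should therefore release a great deal of free energy. From that the forecaster concluded that the transition state would come early, with the new bonds still long.

Next, the two lengths. The forecaster pictured C1 as the more nucleophilic end of the dipole, going to the unsubstituted carbon C6. The forecaster thought that the cyclobutyl group on C4 would get in the way of N7. So N7-C4 was expected to be the longer of the two contacts.

Then the barrier. The forecaster assumed that the climb in enthalpy would be low for a dipole of this kind. It reasoned that joining two free molecules should cost entropy, and that this cost would supply the bulk of the free-energy barrier. The forecaster thought that the alkyl group would add something on top.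

That is the whole forecast. I commit to it and turn to the calculation.

Geometry comes before anything else. At the saddle point the reacting atoms close a ring of five atoms, and the path runs in one stage. I take the carbon-carbon contact. The optimised structure has C1-C6 measuring 2.28 Å at the transition state. For comparison I note C1-C6 measuring 1.51 Å at the product end of the path. On this distance, the blind forecast of 2.22 Å for C1-C6 at the transition state is 0.06 Å shorter than the calculated value and counts as a hit.

Now the contact to nitrogen. Here I find N7-C4 measuring 2.49 Å, against N7-C4 measuring 1.48 Å at the product end of the path. The blind forecast of 2.45 Å for N7-C4 at the transition state is 0.04 Å shorter than the calculated value and counts as a hit.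

How far have the bonds come? I need a definition here: by bond order is meant the Wiberg bond order in the IAO basis, by charge the IAO charge, at B3LYP-D3(BJ)/def2-SVP. With that in hand, C1-C6 has covered 27% of the way to its product bond order at the transition state, and N7-C4 has covered 20% of the way to its product bond order. One more figure covers both: on average the two forming bonds stand at 24% of their change in bond order. The old bonds I check as well. The saddle point shows a C1-N3 bond order of 2.11 and a C6-C4 bond order of 1.68. As to where the saddle point lies on the path: the blind forecast that the transition state would be early holds: this is an early transition state.

Energies remain. A convention is due at this point: the level is ωB97M-V/def2-TZVP//B3LYP-D3(BJ)/def2-SVP in the gas phase and the energies are given in free energy (harmonic, 1 atm), unless something else is named; a barrier is counted from the separated molecules. I ask what each partner pays to reach its shape at the saddle point. In the calculation, the 11.0 kcal/mol of electronic energy to distort partner A, the 3.3 kcal/mol of electronic energy to distort partner B and the electronic interaction energy of -10.7 kcal/mol between them add up to the barrier of 3.6 kcal/mol in electronic energy above the separated molecules at B3LYP-D3(BJ)/def2-SVP in the gas phase. I also want the far end of the path. The ring closure comes with a -50.2 kcal/mol reaction energy in free energy (harmonic, 1 atm) between the separate, relaxed molecules of the two sides at ωB97M-V/def2-TZVP//B3LYP-D3(BJ)/def2-SVP in the gas phase.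

The final question is how high the climb is in free energy. The computed answer is a barrier of 20.0 kcal/mol in free energy (harmonic, 1 atm) above the separated molecules at ωB97M-V/def2-TZVP//B3LYP-D3(BJ)/def2-SVP in the gas phase. Set against that number, the blind forecast of 21.0 kcal/mol for the barrier in free energy (harmonic, 1 atm) above the separated molecules at ωB97M-V/def2-TZVP//B3LYP-D3(BJ)/def2-SVP in the gas phase lies 1.0 kcal/mol over the calculated value and counts as a hit.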